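Bonds to make and break, read off `CCC[C:3]#[N+:8][S-:7].c1coc([C:6]#[CH:5])n1>>CCC[c:3]1[n:8][s:7][c:6](-c2ncco2)[cH:5]1`: C3-C5 forms, S7-C6 forms, and no bond breaks outright. C3-N8 and C5-C6 are triple on the left of the arrow and ring bonds on the right.

Notes on the partners. The first molecule is a nitrile sulfide, a three-atom chain of C3, N8 and S7, with a formal plus charge on N8 and a formal minus charge on S7. C3 carries a propyl group as its one substituent. The second molecule is a terminal alkyne, with C5 and C6 as its triple-bonded carbons. C5 carries a hydrogen. C6 carries an oxazole ring, attached through the ring carbon that stands between the ring oxygen and the ring nitrogen.

The product has one new ring: five-membered, three carbons plus sulfur and nitrogen as neighbours. In it, S7 now bears C6 as well as N8, C5 sits between C3 and C6, and neither S7 nor N8 has a formal charge.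

Of this reaction's class 39 reactions are computed by us and summarised on a card (the numbers of one class's reactions, counted together); each is, as drawn, a 1,3-dipolar cycloaddition of a nitrile sulfide to an alkyne; these reactions all pair a nitrile sulfide with a terminal alkyne; where a reaction has more than one path, the card counts the one that bonds the substituted carbon of the alkyne to the sulfur end of the dipole. From member to member of the card the group on the nitrile sulfide's carbon and the group on the triple bond change; as drawn they differ in nothing else. At ωB97M-V/def2-TZVP//B3LYP-D3(BJ)/def2-SVP in the gas phase, all energies are electronic; a barrier counts from the separated molecules. From 9.1 kcal/mol to 11.8 kcal/mol run the middle eight tenths of the card's barriers; the median of all is 11.0 kcal/mol. Estimating each member by the median of all the others gives a mean absolute error of 1.0 kcal/mol, and 90% of the members come out within two kcal/mol. Made without this reaction, the estimate is 11.1 kcal/mol. This reaction's barrier from the calculation itself is 9.0 kcal/mol. Held against the range that eight in ten of the card's barriers fill, this barrier lies at its lower edge, within 0.1 kcal/mol of that end. At 2.1 kcal/mol too high, the estimate's miss is larger than the card's mean error of 1.0 kcal/mol. At the saddle point, C3-C5: between 2.22 Å and 2.34 Å in eight of ten of the card's reactions, 2.25 Å by the card's estimate, 2.42 Å in the calculation; S7-C6: between 2.74 Å and 3.02 Å in eight of ten of the card's reactions, 2.88 Å by the card's estimate, 2.70 Å in the calculation.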